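A: At what separation does the trifluoromethyl radical meet the substrate at the transition state, and at what cost?

B: Put the step in front of us.

A: `O=C(N([C:4](=[CH2:6])c1c(cccc1)C)c1c(cccc1C)C)CCl.F[C:7](F)F>>F[C:7]([CH2:6][C:4](c1ccccc1C)N(C(=O)CCl)c1c(cccc1C)C)(F)F`

B: Name it.

A: As drawn, the step is an attack of a carbon radical at the methylene end of a vinyl arene.

B: Which bonds change as drawn?

A: C6-C7 forms between the methylene carbon and the radical carbon, which bears three fluorines. C6-C4 drops to a single bond.

B: What stands on C4?

A: A methyl-substituted phenyl ring and an amide nitrogen. That nitrogen also carries the chloroacetyl group and a dimethylphenyl ring. C6 bears only its two hydrogens. In the product C4 carries the unpaired electron.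

B: So two questions are open. How close are C6 and C7 at the transition state, and how far has the double bond stretched there?

A: The transition state shows C6-C7 at 2.55 Å at the saddle, with a C6-C4 distance of 1.34 Å in the transition state.

B: Set those beside the two sides of the step. What does C6-C4 measure there?

A: The computation returns C6-C4 at 1.32 Å at the start of the path and C6-C4 measuring 1.50 Å in the path's last minimum. The new bond has a C6-C7 distance of 1.51 Å at the product end of the path.

B: Now the cost. How large is the barrier?

A: The measure is gas-phase electronic energy, from the partners' complex. Both geometries and energies were computed with a neural network potential, OrbMol v2. The step has a 1.8 kcal/mol barrier. The barrier starts from a single conformer and arrangement of the partners, and a lower one may exist.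

B: And where does it end up, energetically?

A: This reaction carries a reaction energy of -41.7 kcal/mol, between the two end minima. The potential approximates ωB97M-V in def2-TZVPD.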